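Student: When somebody quotes the barrier of this cycloaddition, which number is meant?

Tutor: Start with the structures. The dipole `[CH2:1]=[N+:6]=[N-:3]` has a methylene end, C1, a central nitrogen, N6, and a terminal nitrogen, N3. The alkene `[CH2:8]=[C:9](NC(C)=O)C(=O)OC` has a bare methylene end, C8, while C9 carries both a methyl ester group and an acetamido group. C1-C8 forms and N3-C9 forms, and the product `COC(=O)[C@:9]1(NC(C)=O)[CH2:8][CH2:1][N:6]=[N:3]1` is a five-membered ring in which C9 has four non-hydrogen neighbours.

From the structures one would expect the ester group to speed the addition. The forecaster reasoned that the acetamido group on the same carbon feeds electron density back, so that the alkene should be less reactive than one carrying the ester alone. It thought the s-trans arrangement would be slightly less favourable than the alternative. For the reaction energy, the forecaster reasoned that two pi bonds are traded for two sigma bonds, and it expected the loss of the dipole's delocalization to trim the release.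

Now a convention is needed: unless something else is named, an energy here is an electronic energy at ωB97M-V/def2-TZVP on geometries from B3LYP-D3(BJ)/def2-SVP in the gas phase, and a barrier is counted from the separated molecules. For the saddle point the calculation finds a barrier of 9.1 kcal/mol in electronic energy above the separated molecules at ωB97M-V/def2-TZVP//B3LYP-D3(BJ)/def2-SVP in the gas phase. On this height, the blind forecast of 14.0 kcal/mol for the barrier in electronic energy above the separated molecules at ωB97M-V/def2-TZVP//B3LYP-D3(BJ)/def2-SVP in the gas phase was 4.9 kcal/mol too high. Across the whole step there is a reaction energy of -36.6 kcal/mol in electronic energy between the separate, relaxed molecules of the two sides at ωB97M-V/def2-TZVP//B3LYP-D3(BJ)/def2-SVP in the gas phase. The blind forecast of -36.0 kcal/mol for the reaction energy in electronic energy between the separate, relaxed molecules of the two sides at ωB97M-V/def2-TZVP//B3LYP-D3(BJ)/def2-SVP in the gas phase was 0.6 kcal/mol too high, which counts as a hit.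

That same saddle point can be quoted in other kinds of energy. Including the zero-point energy yields a barrier of 10.8 kcal/mol in electronic energy with zero-point energy above the separated molecules at ωB97M-V/def2-TZVP//B3LYP-D3(BJ)/def2-SVP in the gas phase. The thermal terms then lead to a barrier of 10.1 kcal/mol in enthalpy above the separated molecules at ωB97M-V/def2-TZVP//B3LYP-D3(BJ)/def2-SVP in the gas phase. With the entropy term included we arrive at a barrier of 22.2 kcal/mol in free energy (harmonic, 1 atm) above the separated molecules at ωB97M-V/def2-TZVP//B3LYP-D3(BJ)/def2-SVP in the gas phase. The treatment after Grimme places each vibration's entropy between that of a harmonic oscillator and that of a free rotor, closer to the rotor the softer the vibration, while zero-point energy and enthalpy stay harmonic. With it the same count comes out as a barrier of 22.8 kcal/mol in free energy (low modes after Grimme, 1 atm) above the separated molecules at ωB97M-V/def2-TZVP//B3LYP-D3(BJ)/def2-SVP in the gas phase. Changing the standard state as well leaves a barrier of 20.9 kcal/mol in free energy (low modes after Grimme, 1 M) above the separated molecules at ωB97M-V/def2-TZVP//B3LYP-D3(BJ)/def2-SVP in the gas phase.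

The remaining choice is the starting point of the count. The two partners can form a complex on the way to the saddle point, and from there the computed climb is a barrier of 14.3 kcal/mol in electronic energy above the complex of the two partners at ωB97M-V/def2-TZVP//B3LYP-D3(BJ)/def2-SVP in the gas phase.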